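`C[N:9]=[N+:7]=[N-:3].CC(C)O[CH:6]=[C:2](C)C>>CC(C)O[C@@H:6]1[N:3]=[N:7][N:9](C)[C:2]1(C)C`

`C[N:9]=[N+:7]=[N-:3].C[C:2](C)=[CH:6]C1OCCO1>>C[N:9]1[N:7]=[N:3][C@H:6](C2OCCO2)[C:2]1(C)C`

As drawn, from left to right, either reaction is a 1,3-dipolar cycloaddition of an azide to an alkene.

In both reactions the azide is methyl azide: a methyl group on N9 and the chain N9, N7, N3, drawn with a double bond N9-N7, a double bond N7-N3, a formal positive charge on N7 and a formal negative charge on N3. In both, the alkene has the double bond C2-C6; C2 carries two methyl groups, and C6 carries one hydrogen and one further group. Two bonds form, N9-C2 and N3-C6, and no bond breaks as drawn. C2-C6 drops to a single bond, and N9-N7 drops to a single bond. N7-N3 is drawn double on both sides of the arrow, and each product is drawn without formal charges. The one group that is changed sits on C6, an atom that gains a bond. In the isopropoxy member it is the isopropoxy group, joined to C6 through its oxygen. In the 1,3-dioxolan-2-yl member it is a saturated ring of three carbons and two oxygens, joined to C6 through the carbon between the two oxygens. Each product is a triazoline, with a five-membered ring of three nitrogens and two carbons. Its ring runs N9, N7, N3, C6, C2, with a methyl group on N9, two methyl groups on C2, and on C6 a hydrogen and the member's group.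

A gap is called only where it is larger than 1.0 kcal/mol; either member's barrier starts from the separated molecules; no structure is optimised anew for the other kind of energy: geometries and harmonic frequencies are those of B3LYP-D3(BJ)/def2-SVP; the numbers compared are barriers at B3LYP-D3(BJ)/def2-SVP in the gas phase; zero-point-corrected means that the zero-point energy of the harmonic vibrations is added to the electronic energy.

The isopropoxy member's barrier stands at 15.6 kcal/mol and the 1,3-dioxolan-2-yl member's at 11.9 kcal/mol in electronic energy; the gap is 3.7 kcal/mol, and the lower barrier is the 1,3-dioxolan-2-yl member's.

For the isopropoxy member the barrier in the zero-point-corrected energy is 16.6 kcal/mol, for the 1,3-dioxolan-2-yl member it is 13.0 kcal/mol; between the two lies a gap of 3.6 kcal/mol, the 1,3-dioxolan-2-yl member being the lower.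

With the change of the kind of energy the isopropoxy member's barrier moves by +1.0 kcal/mol and the 1,3-dioxolan-2-yl member's by +1.1 kcal/mol; the gap between the two, counted as the 1,3-dioxolan-2-yl member's barrier less the isopropoxy member's, changes from -3.7 kcal/mol to -3.6 kcal/mol, by 0.1 kcal/mol.

Over 837 counted pairs, made of 758 reactions of this class, the same change of the kind of energy moves a barrier by 1.2 kcal/mol in the median and a pair's gap by 0.1 kcal/mol, sizes without sign; eight of ten gaps move by 0.2 kcal/mol or less; the order that is called in electronic energy, in 487 pairs, stands in the zero-point-corrected energy in 466, is turned round in none and is too close to call in 21; the class's count takes in this pair too.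

With a further pair of the class in view, the gap in the zero-point-corrected energy is estimated as the gap in electronic energy, plus or minus 0.2 kcal/mol in eight cases of ten; a single barrier is another matter: its median move, 1.2 kcal/mol, is at least twice the gap's, 0.1 kcal/mol; how true the harmonic treatment is lies outside these numbers.

This pair's gap moves by 0.1 kcal/mol, within the allowance of 0.2 kcal/mol; the 1,3-dioxolan-2-yl member has the lower barrier in electronic energy and in the zero-point-corrected energy alike: the order holds.

How often such an estimate holds was counted on some computed cases of the class; for further cases it may hold less often.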